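Bonds to make and unmake in `C[C:2](F)=[C:7]=O.CC(C)[CH:5]=[O:4]>>CC(C)[C@@H:5]1[C@@:2](C)(F)[C:7](=O)[O:4]1`: C2-C5 forms, C7-O4 forms, C2-C7 drops to a single bond, and C5-O4 drops to a single bond. As drawn, from left to right, this step is a [2+2] cycloaddition of a ketene with a carbonyl compound to a beta-lactone.

Left side, first molecule: the ketene. C2 carries a methyl group and a fluorine atom and is double-bonded to C7, whose only other partner is a terminal oxygen, also joined by a double bond. Second molecule: an aldehyde, isobutyraldehyde. C5 carries one hydrogen and an isopropyl group and is double-bonded to O4.

Right side: one molecule, which holds every atom of both partners. It has a four-membered ring made of three carbons and one oxygen. C7 is the carbonyl carbon of the lactone, with O4 as the ester oxygen in the ring. C2 now bears the methyl group, the fluorine atom and two ring neighbours. C5 bears the hydrogen, the isopropyl group and two ring neighbours. Neither C2 nor C5 is a stereocentre on the left side; on the right side both are, and the drawing fixes the configuration at each.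

The comparison is of electronic energies in the gas phase; the two levels differ in how the energy is computed, not in the structures: the geometries are those of B3LYP-D3(BJ)/def2-SVP; each reaction energy is taken between the separate, relaxed molecules of the two sides. At B3LYP/def2-SVP this step's reaction energy is -39.0 kcal/mol; at B3LYP-D3(BJ)/def2-SVP it is -44.8 kcal/mol: a shift of -5.8 kcal/mol. Over 383 counted steps of this class, the same change of level shifts the reaction energy by -5.6 kcal/mol in the median, by -7.2 kcal/mol to -4.3 kcal/mol in eight of ten; this step, one of those counted, lies inside that span. On a further step of the class, the estimate of the reaction energy at B3LYP-D3(BJ)/def2-SVP is the value at B3LYP/def2-SVP less 5.6 kcal/mol, usually to within 1.6 kcal/mol, that span's farthest reach from its median; the margin tells how well the one level can stand in for the other in this class, not how accurate either is. On this step: -39.0 kcal/mol less 5.6 kcal/mol gives -44.6 kcal/mol, against -44.8 kcal/mol at B3LYP-D3(BJ)/def2-SVP; the difference, 0.2 kcal/mol, is inside the margin.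

How often such an estimate holds was counted on some computed cases of the class; for further cases it may hold less often.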